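`C[C:6](C)(/[N:9]=[NH+:2]\[CH-:1]O)[OH:4]`

Question: for the shift of a hydroxyl group from C6 to C1 in `C[C:6](C)([OH:4])/[N:9]=[NH+:2]\[CH-:1]O`, how high is the barrier at each of the levels applied to the optimised geometries, and by how much does each level move it?

Answer. At the saddle point the reacting atoms form a ring of five atoms: C1, N2, N9, C6 and O4. Its make-up can be read from the labelled reaction, `C[C:6](C)(/[N:9]=[NH+:2]\[CH-:1]O)[OH:4]>>C[C:6](C)=[N:9][NH:2][CH:1](O)[OH:4]`. In the reactant `C[C:6](C)(/[N:9]=[NH+:2]\[CH-:1]O)[OH:4]`, the oxygen O4 sits on C6, the carbon that also carries two methyl groups. C6 is joined to N9, N9 is drawn with a double bond to N2, and N2 bears a hydrogen and a formal positive charge. C1, attached to N2, bears a formal negative charge and a hydroxyl group of its own. In the product `C[C:6](C)=[N:9][NH:2][CH:1](O)[OH:4]`, O4 stands on C1 beside that hydroxyl group, and the formal charges are gone.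

Two bonds are therefore made and unmade as drawn. C1-O4 forms. C6-O4 breaks. Around them the drawn double bond moves along the chain: C6-N9 rises to a double bond, while the link between the two nitrogen atoms is drawn single in the product. The chain from C1 to C6 stays intact throughout, so the hydroxyl group travels from one end of it to the other within one molecule.

The saddle point and the minima on both sides of it were optimised at B3LYP-D3(BJ)/def2-SVP; every other level enters as a single point on those geometries. What remains open is put as questions. How high is the climb to the five-membered arrangement at the level of the geometry? What do the other levels give for it? Which way, and by how many units, does each of them move the value?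

A convention comes before any energy: what follows is electronic energy at B3LYP-D3(BJ)/def2-SVP in the gas phase wherever nothing else is named, with each barrier counted from the minimum at the reactant end of the path.

For the barriers, the calculation gives the following account: on the geometries optimised at B3LYP-D3(BJ)/def2-SVP, the saddle point's and those of the minima on both sides, the barrier in electronic energy above the minimum at the reactant end of the path in the gas phase comes to 34.0 kcal/mol at B3LYP-D3(BJ)/def2-SVP, 35.2 kcal/mol at B3LYP/def2-SVP, 36.3 kcal/mol at M06-2X/def2-TZVP and 32.5 kcal/mol at ωB97M-V/def2-TZVP.

The reaction energies belong in a paragraph of their own. At the level of the geometry the calculation gives a -27.7 kcal/mol reaction energy in electronic energy between the minima at the two ends of the path at B3LYP-D3(BJ)/def2-SVP in the gas phase. With the dispersion term left out it gives a -27.9 kcal/mol reaction energy in electronic energy between the minima at the two ends of the path at B3LYP/def2-SVP//B3LYP-D3(BJ)/def2-SVP in the gas phase. The next level gives a -30.8 kcal/mol reaction energy in electronic energy between the minima at the two ends of the path at M06-2X/def2-TZVP//B3LYP-D3(BJ)/def2-SVP in the gas phase. The remaining level gives a -31.4 kcal/mol reaction energy in electronic energy between the minima at the two ends of the path at ωB97M-V/def2-TZVP//B3LYP-D3(BJ)/def2-SVP in the gas phase.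

Now the shifts against the level of the geometry, in the same order. As for the dispersion term, at B3LYP-D3(BJ)/def2-SVP, in electronic energy, the D3(BJ) dispersion term lowers the barrier, counted from the minimum at the reactant end of the path, by 1.1 kcal/mol. Next, in electronic energy in the gas phase, the change from B3LYP-D3(BJ)/def2-SVP to M06-2X/def2-TZVP//B3LYP-D3(BJ)/def2-SVP raises the barrier, counted from the minimum at the reactant end of the path, by 2.3 kcal/mol. Finally, in electronic energy in the gas phase, the change from B3LYP-D3(BJ)/def2-SVP to ωB97M-V/def2-TZVP//B3LYP-D3(BJ)/def2-SVP lowers the barrier, counted from the minimum at the reactant end of the path, by 1.5 kcal/mol.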